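Question: which bonds change in the step drawn below, and how high is its barrier? In the reaction `O=[C:2]=[CH:1]/[CH:9]=[CH:8]\[CH:3]=[CH:7]/Oc1ccccc1>>O=[C:2]1[CH:1]=[CH:9][CH:8]=[CH:3][C@@H:7]1Oc1ccccc1`, C7 bears a phenoxy group and one hydrogen, while C2 bears the ketene oxygen and no hydrogen. As drawn, from left to right, this step is a six-electron ring closure of a dienylketene to a cyclohexa-2,4-dienone.

The reactant is an open chain of six carbons that runs C2, C1, C9, C8, C3, C7, with C2 and C7 as its two ends. C2 has two double bonds, one to the oxygen and one to C1. C1, C9, C8 and C3 each bear one hydrogen and no other group. The remaining double bonds of the chain are C9-C8 and C3-C7. C9-C8 is drawn with C1 and C3 on the same side, and C3-C7 with C8 and the phenoxy oxygen on the same side. The phenoxy group is joined to C7 through its oxygen, and its phenyl ring carries no substituent.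

In this step the two ends of the chain become bonded: C2-C7 forms, and it is the one new bond between atoms that were apart. No bond of the chain breaks. C2-C1 drops to a single bond, C9-C8 drops to a single bond, and C3-C7 drops to a single bond. C1-C9 rises to a double bond, and C8-C3 rises to a double bond.

The new bond closes a six-membered carbocycle. In it C2 is now a ketone carbon, and C7 is a ring carbon that bears one hydrogen and the phenoxy group and is drawn with one defined configuration.

Counted from the reactant at its lowest located minimum: electronic energies, gas phase, geometries from B3LYP-D3(BJ)/def2-SVP throughout.

From B3LYP/def2-SVP to B3LYP-D3(BJ)/def2-SVP this step's barrier goes from 25.1 kcal/mol to 20.7 kcal/mol: by -4.4 kcal/mol.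

Among the 83 steps of its class computed alike the median move is -1.9 kcal/mol; between -3.6 kcal/mol and -1.0 kcal/mol lie eight of ten: this step lies under the lower end of that span.

A next step of this class computed alike: its barrier at B3LYP/def2-SVP plus the class's median, give or take 1.7 kcal/mol, is what to expect at B3LYP-D3(BJ)/def2-SVP: it held in eight of ten or more of these steps.

On this step itself 25.1 kcal/mol with the median added gives 23.2 kcal/mol, 2.5 kcal/mol from the 20.7 kcal/mol at B3LYP-D3(BJ)/def2-SVP: outside that allowance; taken as it is, the barrier at B3LYP/def2-SVP misses that at B3LYP-D3(BJ)/def2-SVP by 4.4 kcal/mol; this step is itself among the 83 steps counted.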